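The bonds to make and break sit in `C1OC[CH:3]1[OH:7]>>[H][H].C1OC[C:3]1=[O:7]`, and by label they are H7-H3, C3-H3, O7-H7 and O7-C3. What changes in this step is this: a hydrogen-hydrogen bond forms, a carbon-hydrogen bond breaks, a hydrogen-oxygen bond breaks and a carbon-oxygen single bond becomes a double bond; the class of this step holds steps that start from one molecule, taken from two public data sets and computed anew, that share one pattern of such changes with it. Of a structure only the changing bonds, and which of them have an atom in common, decide on membership; 9 non-hydrogen atoms is the largest member's size. The reactant is a single neutral molecule, a four-membered ring of three carbons and one oxygen, with a hydroxyl group on one ring carbon. That carbon is C3. It carries H3 and the hydroxyl oxygen O7, and its other two bonds go to the two ring methylene carbons, each of which is also bonded to the ring oxygen. O7 carries H7 and has no other partner besides C3. Neither C3 nor O7 has a formal charge. Note for later use: the two hydrogens in play sit on bonded neighbours, H3 on the carbon end of O7-C3 and H7 on the oxygen end. In the same step C3-H3 breaks, O7-H7 breaks, H7-H3 forms and O7-C3 rises to a double bond. At the saddle point the reacting atoms C3, O7, H7 and H3 form a ring of four atoms. One molecule gives two: dihydrogen, made of H7 and H3, and a ketone in which C3 now bears a doubly bonded O7 and no hydrogen, and O7 bears no hydrogen either. Both barriers count from the minimum at the reactant end of the path, at B3LYP-D3(BJ)/def2-SVP, with geometries and harmonic frequencies of that level, as an ideal gas at 298.15 K and 1 atm; in this class one molecule passes through the saddle point. To the electronic barrier are added the changes in zero-point energy and thermal enthalpy and the entropy term, which is minus the temperature times the change in entropy. -5.7 kcal/mol: that is the correction of this step, whose barrier is 87.0 kcal/mol in electronic energy and 81.3 kcal/mol in free energy. 102 steps counted for the class: a median correction of -5.9 kcal/mol, four in five between -6.9 kcal/mol and -5.4 kcal/mol; this step's correction lies inside that range. The rule to carry over: electronic barrier less 5.9 kcal/mol gives the barrier in free energy, within 1.0 kcal/mol for at least four in five counted steps. On this step the rule predicts 81.1 kcal/mol, the calculation finds 81.3 kcal/mol, 0.2 kcal/mol away, inside the margin.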